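Two bonds have to be made in `[CH:7]#[N+:1][NH-:8].C/[CH:5]=[CH:2]\C#N>>C[C@H:5]1[CH:7]=[N:1][NH:8][C@H:2]1C#N`: C7-C5 and N8-C2. As drawn, from left to right, this step is a 1,3-dipolar cycloaddition of a nitrile imine to an alkene. No bond breaks as drawn. C7-N1 drops to a double bond, and C5-C2 drops to a single bond.

The nitrile imine `[CH:7]#[N+:1][NH-:8]` is a chain of three heavy atoms that carries hydrogen as its sole substituent. C7 bears one hydrogen and is joined to N1 by a triple bond. N1 bears a formal positive charge and no hydrogen, and a single bond joins it to N8. N8 bears one hydrogen and a formal negative charge. The two ends of this chain, C7 and N8, take up the new bonds, and N1 in the middle takes no new partner.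

The alkene `C/[CH:5]=[CH:2]\C#N` has its double bond between C5 and C2. C5 bears one hydrogen and a methyl group, C2 bears one hydrogen and a cyano group, and the methyl and cyano groups stand cis across the double bond as drawn. The methyl-bearing carbon C5 bonds to the carbon end of the nitrile imine, and the cyano-bearing carbon C2 bonds to its nitrogen end. At the saddle point, the reacting atoms C7, N1, N8, C2 and C5 form a ring of five atoms.

In the product `C[C@H:5]1[CH:7]=[N:1][NH:8][C@H:2]1C#N`, the new bonds close a five-membered ring that carries no formal charges. C5 and C2 are now drawn as stereocentres, each bonded to a ring atom of the former partner, with C5 bearing the methyl group and C2 the cyano group.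

Barriers from the separated molecules, in electronic energy, in the gas phase, on geometries optimised at B3LYP-D3(BJ)/def2-SVP. This step's barrier reads 8.6 kcal/mol at B3LYP/def2-SVP and 2.6 kcal/mol at B3LYP-D3(BJ)/def2-SVP, a move by -6.0 kcal/mol. Its class, 173 steps computed alike, has a median of -6.6 kcal/mol for that change, with eight of ten from -7.9 kcal/mol to -5.7 kcal/mol: this step lies inside that span. A next step of this class computed alike: its barrier at B3LYP/def2-SVP plus the class's median, give or take 1.3 kcal/mol, is what to expect at B3LYP-D3(BJ)/def2-SVP: it held in eight of ten or more of these steps. For this step the sum is 2.0 kcal/mol and the barrier at B3LYP-D3(BJ)/def2-SVP 2.6 kcal/mol: 0.6 kcal/mol apart, within the allowance; without the median added the miss is 6.0 kcal/mol; this step is itself among the 173 steps counted.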